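`COC(=O)C[C@H:2](C(C)C)[C:5](=O)[CH:3]=[N+:4]=[N-:7]`

C2-C3 has to form, C2-C5 has to break and C3-N4 has to break, on these labelled structures: `COC(=O)C[C@H:2](C(C)C)[C:5](=O)[CH:3]=[N+:4]=[N-:7]>>COC(=O)C[C@H:2](C(C)C)[CH:3]=[C:5]=O.[N:4]#[N:7]`. As drawn, from left to right, this step is a Wolff rearrangement.

Left side, a single molecule: a methyl ester at one end of the chain, a diazo ketone at the other. Walking along it, the ester carbonyl carbon carries a methylene group, and that methylene is joined to C2. C2 is a stereocentre: it bears one hydrogen, an isopropyl group, the methylene and the ketone carbon C5. C5 carries the ketone oxygen and is bonded to C2 and C3. C3 bears one hydrogen and the diazo group, drawn with C3 double-bonded to N4 and N4 double-bonded to N7, a positive formal charge on N4 and a negative one on N7. The ester group and the isopropyl group stay as drawn, and the reacting atoms are C2, C3, C5, N4 and N7.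

Now the changes. C2-C5 breaks and C2-C3 forms, so C2 swaps its partner in the skeleton: it was attached to C5 and ends up attached to C3. C3-N4 breaks, which cuts the carbon chain from nitrogen altogether. What is new on the right: C5-C3 rises to a double bond, so C3 bears its hydrogen, C2 and C5, while C5 bears C3 and its oxygen, a ketene end on the chain. N4-N7 rises to a triple bond, and those two atoms stand apart as a separate molecule of nitrogen, with no formal charges left on either side.

In this class one molecule passes through the saddle point; level, geometries and harmonic frequencies: B3LYP-D3(BJ)/def2-SVP, gas phase; both barriers count from the reactant at its lowest located minimum. Vibrations keep half a quantum each even at absolute zero: the zero-point energy; its change on the way to the saddle point goes into the barrier. This reaction's barrier: 42.4 kcal/mol in electronic energy, 38.7 kcal/mol with zero-point energy; the correction is -3.7 kcal/mol. Four in five of 104 counted reactions of the class show a correction from -3.9 kcal/mol to -3.3 kcal/mol, median -3.6 kcal/mol. For a further reaction of the class: its electronic barrier less 3.6 kcal/mol, margin 0.3 kcal/mol: enough in at least four of five counted reactions. Here: 42.4 kcal/mol less 3.6 kcal/mol leaves 38.8 kcal/mol, against 38.7 kcal/mol computed: 0.1 kcal/mol apart, inside the margin. B3LYP-D3(BJ)/def2-SVP puts this step's electronic barrier too high: on the same geometries ωB97M-V/def2-TZVP gives 32.3 kcal/mol.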